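Two bonds have to be made in `Br[c:8]1[cH:1][cH:6]o[cH:4]1.c1ccc([C:3](c2ccccc2)=[S:5])cc1>>Br[C:8]1=[CH:1][C@H:6]2O[C@@H:4]1[C:3](c1ccccc1)(c1ccccc1)[S:5]2`: C4-C3 and C6-S5. I read the rest off the drawing. C3-S5 drops to a single bond. C8-C1 rises to a double bond. C4-C8 drops to a single bond, and so does C1-C6. The bromine stays on C8. The product is bicyclic.

As drawn, from left to right, this step is a hetero-Diels-Alder reaction of a diene with a thiocarbonyl compound.

Three things are open for me. How high is the saddle point? How much does that height depend on the kind of energy I quote? Where does the step end?

I need a convention before I write any energy down. Energies are given in electronic energy at ωB97M-V/def2-TZVP//B3LYP-D3(BJ)/def2-SVP in the gas phase and a barrier is counted from the separated molecules, unless something else is named. I start with the bare electronic energy, where the calculation gives a barrier of 14.8 kcal/mol at ωB97M-V/def2-TZVP//B3LYP-D3(BJ)/def2-SVP in the gas phase, in electronic energy, above the separated molecules. That is my reference, and I go on from it one term at a time.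

Zero-point energy goes in now. That brings me to a barrier of 15.5 kcal/mol at ωB97M-V/def2-TZVP//B3LYP-D3(BJ)/def2-SVP in the gas phase, in electronic energy with zero-point energy, above the separated molecules. What does the shift amount to? The barrier, counted from the separated molecules, moves by 0.7 kcal/mol when electronic energy with zero-point energy takes the place of electronic energy at B3LYP-D3(BJ)/def2-SVP in the gas phase: the two values count as about the same.

The enthalpy of activation is the enthalpy of the saddle point minus that of the separated molecules, the heat taken up at constant pressure in reaching it. For this saddle point I write down a barrier of 15.1 kcal/mol at ωB97M-V/def2-TZVP//B3LYP-D3(BJ)/def2-SVP in the gas phase, in enthalpy, above the separated molecules. Again I check the shift. The barrier, counted from the separated molecules, moves by 0.3 kcal/mol when enthalpy takes the place of electronic energy at B3LYP-D3(BJ)/def2-SVP in the gas phase: the two values count as about the same.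

Now I turn to free energy, in the harmonic treatment. Here I note a barrier of 29.3 kcal/mol at ωB97M-V/def2-TZVP//B3LYP-D3(BJ)/def2-SVP in the gas phase, in free energy (harmonic, 1 atm), above the separated molecules. The gap to the bare electronic energy gets its own line. The barrier, counted from the separated molecules, rises by 14.5 kcal/mol when free energy (harmonic, 1 atm) takes the place of electronic energy at B3LYP-D3(BJ)/def2-SVP in the gas phase.

Next come the low modes. Treated after Grimme, they leave me with a barrier of 30.0 kcal/mol at ωB97M-V/def2-TZVP//B3LYP-D3(BJ)/def2-SVP in the gas phase, in free energy (low modes after Grimme, 1 atm), above the separated molecules.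

The standard state is the last switch. With harmonic modes I now have a barrier of 27.4 kcal/mol at ωB97M-V/def2-TZVP//B3LYP-D3(BJ)/def2-SVP in the gas phase, in free energy (harmonic, 1 M), above the separated molecules. With the Grimme treatment I have a barrier of 28.1 kcal/mol at ωB97M-V/def2-TZVP//B3LYP-D3(BJ)/def2-SVP in the gas phase, in free energy (low modes after Grimme, 1 M), above the separated molecules.

That settles the barrier, so I go to the end of the path. The step has a 4.2 kcal/mol reaction energy at B3LYP-D3(BJ)/def2-SVP in the gas phase, in electronic energy, between the minima at the two ends of the path. The path closes on a -3.2 kcal/mol reaction energy at ωB97M-V/def2-TZVP//B3LYP-D3(BJ)/def2-SVP in the gas phase, in electronic energy, between the minima at the two ends of the path.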